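`CC[C:2](=[CH:3]/[CH:4]=[CH2:10])/[CH:7]=[CH:1]\[CH3:8]`

The forecaster reasoned that this step should be a thermal sigmatropic hydrogen shift along a conjugated triene. What do the structures themselves allow one to say? A carbon chain runs from C8 through C1, C7, C2, C3 and C4 to C10, with double bonds drawn at C1-C7, C2-C3 and C4-C10 and an ethyl group on C2. H8 stands on C8, the methyl end of the chain, and C10 is the methylene end on the other side. In the step, H8-C8 breaks and H8-C10 forms. C8-C1, C7-C2 and C3-C4 each rise to a double bond, while C1-C7, C2-C3 and C4-C10 each drop to a single bond. Drawn without labels, the two sides are one and the same molecule, `C=C/C=C(\C=C/C)CC`.

What could be inferred from this alone? The forecaster pictured the triene coiling into a shallow helix, with the hydrogen passing from one face of C8 to the opposite face of C10. The forecaster assumed that the ethyl group on C2 would stay a bystander. The forecaster reasoned that the long chain should reach this helix with ease, and that this ease should keep the barrier down. The forecaster argued that a degenerate shift should have a central transition state, with H8 equally distant from C8 and C10. The forecaster expected each partial bond to H8 to be stretched beyond a normal carbon-hydrogen bond, and it expected the two stretches to be equal by symmetry.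

Three things now have to be known: where H8 stands, how far the bonds have come, and how high the crossing lies. Start on the departure side. What is the bond like before anything happens? The calculation has an H8-C8 distance of 1.11 Å at the reactant end of the path. And how stretched is it at the crossing? The optimised saddle point has an H8-C8 distance of 1.38 Å at the transition state. Here the forecast of 1.40 Å for H8-C8 is 0.02 Å longer than the calculated value and counts as a hit.

The arrival side needs the same two figures. The path ends with an H8-C10 distance of 1.11 Å at the product end of the path. Then comes an H8-C10 distance of 1.37 Å at the transition state, and the forecast of 1.40 Å for H8-C10 is 0.03 Å longer than the calculated value and counts as a hit. Set side by side, H8-C10 at the transition state, 1.37 Å, and H8-C8, 1.38 Å, are about the same.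

A length is one measure, and a bond order is a second one worth asking for. The bond orders are of Wiberg's kind, in the IAO basis and the charges are IAO charges, at B3LYP-D3(BJ)/def2-SVP. How much of each bond to H8 is present at the crossing? The saddle point carries H8-C8 with a bond order of 0.45 at the transition state and H8-C10 with a bond order of 0.46. Measured against the two ends, H8-C8 has made 52% of its change in bond order, and H8-C10 has made 49% of its change in bond order. The two forming and breaking bonds have made 50% of their change in bond order on average. At the transition state, H8-C8 and H8-C10 are about equally far along.

What of the six carbon-carbon bonds along the chain? One trio appears as C8-C1 with a bond order of 1.37 at the transition state, C7-C2 with a bond order of 1.38 and C3-C4 with a bond order of 1.45. The other trio appears as C1-C7 with a bond order of 1.46, C2-C3 with a bond order of 1.39 and C4-C10 with a bond order of 1.37. The calculation assigns the step a synchronicity of 0.96 at the transition state. How many stages are there on the way? The path has a single stage. And where does the crossing lie between the two ends? The blind forecast that the transition state would be central holds: the saddle point is central.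

That leaves the height, and a height needs its terms fixed. Energies are given in electronic energy at B3LYP-D3(BJ)/def2-TZVP//B3LYP-D3(BJ)/def2-SVP in the gas phase, unless something else is named, and a barrier is counted from the reactant at its lowest located minimum. What separates the two ends? The calculation closes the balance with a reaction energy in electronic energy between the separate, relaxed molecules of the two sides at B3LYP-D3(BJ)/def2-TZVP//B3LYP-D3(BJ)/def2-SVP in the gas phase that comes to 0.0 kcal/mol.

Does a surrounding continuum shift the climb? Going from the gas phase to the SMD (solvation model based on density) continuum model of acetonitrile at B3LYP-D3(BJ)/def2-SVP, in electronic energy, moves the barrier, counted from the reactant at its lowest located minimum, by 0.0 kcal/mol, which counts as about the same. For the other liquid, going from the gas phase to the SMD (solvation model based on density) continuum model of toluene at B3LYP-D3(BJ)/def2-SVP, in electronic energy, moves the barrier, counted from the reactant at its lowest located minimum, by 0.1 kcal/mol, which counts as about the same.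

How much does the answer depend on the choice of functional and basis? Keeping the structures of the saddle point and of the minima on both sides as B3LYP-D3(BJ)/def2-SVP gave them, the barrier in electronic energy above the reactant at its lowest located minimum in the gas phase is 20.9 kcal/mol at B3LYP-D3(BJ)/def2-SVP, 25.7 kcal/mol at M06-2X/6-31G(d), 28.5 kcal/mol at ωB97M-V/def2-TZVP, 25.9 kcal/mol at ωB97X-D/6-311+G(d,p) and 23.1 kcal/mol at B3LYP-D3(BJ)/def2-TZVP. The blind forecast of 24.0 kcal/mol for the barrier in electronic energy above the reactant at its lowest located minimum at B3LYP-D3(BJ)/def2-TZVP//B3LYP-D3(BJ)/def2-SVP in the gas phase lies 0.9 kcal/mol over the calculated value and counts as a hit.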